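In `[H]/N=[CH:3]\[C:6](=N\[H])[C:8](O)=[CH2:9]>>[H]/N=[CH:3]\[CH2:9][C:8](O)=[C:6]=N`, C3 bears an imine group and one hydrogen, C6 a second imine group, C8 a hydroxyl group, and C9 two hydrogens as a methylene end. The steps of one class all share one pattern of changing bonds between the same elements; in this step a carbon-carbon bond forms, a carbon-carbon bond breaks, a carbon-carbon single bond becomes a double bond and a carbon-carbon double bond becomes a single bond; the members are steps that start from one molecule, taken from two public data sets and computed anew. Membership goes by the changing bonds and by which of them share an atom, not by what else the molecule bears; the largest member has 10 non-hydrogen atoms.

What I see on the drawing is an enol with two imine groups on the carbons beyond it. The four reacting carbons run in the order C3, C6, C8, C9 along an open chain, and the double bond of the enol joins C8 to C9. C6 and C8 bear no hydrogen, and each imine nitrogen carries one. C3 hangs on the chain by C6-C3 alone. In this step C3 changes partner: C6-C3 breaks and C3-C9 forms. In the same step C8-C9 drops to a single bond and C8-C6 rises to a double bond. At the saddle point the reacting atoms C3, C6, C8 and C9 form a ring of four atoms. The product `[H]/N=[CH:3]\[CH2:9][C:8](O)=[C:6]=N` is a ketenimine: C6 now bears just two double bonds, one to C8 and one to its nitrogen, and C9 has become a methylene link between C8 and C3.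

In this class one molecule passes through the saddle point; its barriers here are measured from the minimum at the reactant end of the path, at B3LYP-D3(BJ)/def2-SVP, gas phase, on that level's own geometries and harmonic frequencies. The energy that vibrations keep at absolute zero, the zero-point energy, differs between starting point and saddle point: that difference is added to the electronic barrier. The electronic barrier of this step, 88.0 kcal/mol, becomes 84.1 kcal/mol with zero-point energy: the correction amounts to -3.9 kcal/mol. In the 812 steps counted for this class the median correction is -2.6 kcal/mol, four in five from -3.5 kcal/mol to -1.4 kcal/mol; this step's correction lies under that range. To estimate a further step of this class, take 2.6 kcal/mol off its electronic barrier and expect to be within 1.2 kcal/mol, as for at least four in five counted steps. What the median correction gives here, 85.4 kcal/mol, misses the computed 84.1 kcal/mol by 1.3 kcal/mol: outside the margin.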